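`FC(F)[C:5]#[N+:6][S-:1].C[C:9](C)=[CH:7]c1ncco1`

Which bonds have to be made and broken here, and between which of the labelled atoms C5, N6, S1, C7 and C9? You read them off the reaction as drawn: `FC(F)[C:5]#[N+:6][S-:1].C[C:9](C)=[CH:7]c1ncco1>>C[C:9]1(C)[S:1][N:6]=[C:5](C(F)F)[C@H:7]1c1ncco1`. The step drawn here, read from left to right, is a 1,3-dipolar cycloaddition of a nitrile sulfide to an alkene.

Start with the nitrile sulfide, `FC(F)[C:5]#[N+:6][S-:1]`. What is it built from? A chain of three heavy atoms, C5, N6 and S1: C5 is triple-bonded to N6, N6 carries the formal plus charge, and S1, at the other end, carries the formal minus charge. C5 also bears a difluoromethyl group.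

Now the alkene, `C[C:9](C)=[CH:7]c1ncco1`. What sits on its double bond, C7-C9? C9 bears two methyl groups and no hydrogen. C7 bears one hydrogen and an oxazole ring, a five-membered ring of three carbons, one nitrogen and one oxygen, joined to C7 through the ring carbon that stands between the nitrogen and the oxygen.

Which atom meets which? C5 takes C7 as a new partner, and C5-C7 is a new bond. S1 takes C9, and S1-C9 is the second new bond. Nothing breaks outright. C7-C9 drops to a single bond, and C5-N6, a triple bond on the left, stands as a double bond on the right. S1 stays attached to N6.

The product, `C[C:9]1(C)[S:1][N:6]=[C:5](C(F)F)[C@H:7]1c1ncco1`, holds a new five-membered ring of S1, C9, C7, C5 and N6, and the formal charges are gone. C9 now bears S1 and its two methyl groups, C5 keeps its difluoromethyl group, and C7 is a stereocentre carrying the oxazole ring and its hydrogen.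

Geometries from B3LYP-D3(BJ)/def2-SVP; on them electronic energies in the gas phase, barriers from the separated molecules. This step's barrier is 13.9 kcal/mol at B3LYP/def2-SVP and 3.3 kcal/mol at B3LYP-D3(BJ)/def2-SVP: it moves by -10.6 kcal/mol. Eight of ten of the 462 steps of its class computed alike show a move between -11.5 kcal/mol and -7.5 kcal/mol, with a median of -9.6 kcal/mol: this step lies inside that span. For a next step of this class computed alike: add the class's median to the barrier at B3LYP/def2-SVP and allow for 2.1 kcal/mol: in eight of ten or more of these steps the sum lay that near the barrier at B3LYP-D3(BJ)/def2-SVP. For this step too the sum came within the allowance: 4.3 kcal/mol, 1.0 kcal/mol from its barrier at B3LYP-D3(BJ)/def2-SVP; taken as it is, the barrier at B3LYP/def2-SVP misses that at B3LYP-D3(BJ)/def2-SVP by 10.6 kcal/mol; this step is itself among the 462 steps counted.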